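In `ClC(Cl)(Cl)[C:7](=[NH:4])[O:2][CH2:1]/[CH:3]=[CH:9]/c1ccccc1>>ClC(Cl)(Cl)[C:7]([NH:4][C@H:9](c1ccccc1)[CH:3]=[CH2:1])=[O:2]`, N4-C9 forms and O2-C1 breaks. The reactant is an open-chain imidate. Its carbon C7 carries a trichloromethyl group, a double bond to N4 and a single bond to O2, and N4 bears one hydrogen. From O2 the chain runs to the methylene carbon C1 and on to C3, which is joined to C9 by an (E) double bond. C9 bears a phenyl group and one hydrogen. The six atoms N4, C7, O2, C1, C3 and C9 are linked in one run, with N4 and C9 at its two ends, and the phenyl group stands directly on C9, one of the atoms of the new bond. In the same step C7-O2 rises to a double bond and N4-C7 drops to a single bond. At the other end of the run, C1-C3 rises to a double bond and C3-C9 drops to a single bond. The product is a secondary amide: C7 is now a carbonyl carbon, N4 bears C9 in place of its double bond to C7, C9 is a stereocentre that carries a vinyl group, and C1 is the methylene end of that vinyl group.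

The numbers of 39 reactions of our own computing, each, as drawn, a [3,3]-sigmatropic rearrangement of an allylic imidate to an amide (the Overman type), stand together on a card (a summary in numbers, counted over reactions of one class) of this reaction's class; these reactions all start from an allyl trifluoroacetimidate with an (E) aryl or hetaryl group, or a (Z) aryl or hetaryl group on the far end carbon of the allyl part, or an allyl trichloroacetimidate with an (E) aryl or hetaryl group on the far end carbon of the allyl part; of each the card counts the path that passes through a chair-shaped saddle point. All energies here are electronic, at ωB97M-V/def2-TZVP//B3LYP-D3(BJ)/def2-SVP in the gas phase, and a barrier is measured from the minimum at the reactant end of the path. The card's barriers: median 32.5 kcal/mol; eight in ten from 28.1 kcal/mol to 35.8 kcal/mol. Tried on its own members, each left out in turn, the median of the others misses the calculated barrier by 3.2 kcal/mol on the mean; 10% of these estimates lie within two kcal/mol. The card's estimate for this reaction, made without it, comes to 32.3 kcal/mol. This reaction's barrier from the calculation itself is 34.6 kcal/mol. The range of eight in ten of the card's barriers has this one inside it. By 2.3 kcal/mol the estimate is too low: a miss smaller than the card's mean error, 3.2 kcal/mol. At the saddle point, for N4-C9 eight of ten of the card's reactions have 2.23 Å to 2.30 Å, the card estimates 2.26 Å, and the calculation gives 2.26 Å; for O2-C1 eight of ten of the card's reactions have 2.05 Å to 2.11 Å, the card estimates 2.07 Å, and the calculation gives 2.06 Å.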